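`[CH2:5]=[S+:6][O-:9].N#C[C:7]#[C:8]C#N>>N#C[C:7]1=[C:8](C#N)[O:9][S:6][CH2:5]1`

`N#CC[C:5](CC#N)=[S+:6][O-:9].N#C[C:7]#[C:8]C#N>>N#CC[C:5]1(CC#N)[S:6][O:9][C:8](C#N)=[C:7]1C#N`

One class holds both reactions shown: taken from left to right as drawn, either one is a 1,3-dipolar cycloaddition of a sulfine (a thiocarbonyl oxide) to an alkyne.

The single change between the two structures lies at C5: the two hydrogens that C5 bears in the hydrogen member are two cyanomethyl groups in the cyanomethyl member. The left-hand side of each reaction holds two molecules. One is the sulfine, in which C5 is doubly bonded to S6 and S6 is singly bonded to O9, with a formal positive charge on S6 and a formal negative charge on O9. The other is the alkyne, in which a triple bond joins C7 and C8 and each of these two carbons carries a cyano group. The right-hand side holds one molecule, a five-membered ring that runs from C5 through S6, O9, C8 and C7 and closes back on C5, with no formal charges. Two new bonds stand in this ring: C5-C7 and O9-C8. No pair of bonded atoms on the left-hand side is parted. C5-S6 drops to a single bond, and C7-C8 is a double bond in the ring. The changed group thus sits directly on an atom whose bonds change: on the left-hand side on the sulfine carbon C5, on the right-hand side on the ring carbon C5, between S6 and C7. Each cyanomethyl group is joined to C5 through its methylene carbon, with its cyano end beyond that carbon.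

Right-hand side less left-hand side, taken between the separate, relaxed molecules of the two sides: that is either member's reaction energy; the reaction energies compared are electronic ones, from the single level B3LYP-D3(BJ)/def2-SVP; reaction energies are ranked with their signs, the more negative being the lower, and not ranked at 1.0 kcal/mol or less apart; the structures of reactants and products were optimised once, in the gas phase, and both media use them. In the gas phase the reaction energy of the hydrogen member is -61.6 kcal/mol and that of the cyanomethyl member -57.9 kcal/mol: a difference of 3.7 kcal/mol, and the hydrogen member lies lower. In a conductor-like polarizable continuum model of toluene, -61.3 kcal/mol is computed as the reaction energy of the hydrogen member, -57.4 kcal/mol as that of the cyanomethyl member: a difference of 3.9 kcal/mol, and the hydrogen member lies lower. Run the cyanomethyl member's reaction forwards and the hydrogen member's backwards, on paper: the energy of that exchange is the cyanomethyl member's reaction energy less the hydrogen member's. As the medium changes, the hydrogen member's reaction energy shifts by +0.3 kcal/mol, the cyanomethyl member's by +0.5 kcal/mol; the difference reads +3.7 kcal/mol in the gas phase and +3.9 kcal/mol in the conductor-like model of toluene and so changes by 0.2 kcal/mol. For this class the count runs over 566 pairs, which draw on 461 reactions: a reaction energy shifts by 2.5 kcal/mol in the median, a difference by 0.3 kcal/mol (sizes only); eight in ten differences change by 0.5 kcal/mol at most; a lower member is named in the gas phase in 435 pairs; in the conductor-like model of toluene that member stays lower in 422, gives way in none, and the call is too close in 13; this pair was itself counted. Given a further pair from this class, carry the difference in the gas phase over unchanged; eight times out of ten the difference in the conductor-like model of toluene lies within 0.5 kcal/mol of that; the ranking is kept in 422 of 435 ranked pairs; one reaction energy alone shifts by 2.5 kcal/mol in the median, at least double the 0.3 kcal/mol of a difference; whether the continuum model is right in itself, these counts do not say. Carried over unchanged, this pair's difference would be off by 0.2 kcal/mol, within the 0.5 kcal/mol allowed; and the hydrogen member keeps the lower reaction energy from the gas phase to the conductor-like model of toluene.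

How often such an estimate holds was counted on some computed cases of the class; for further cases it may hold less often.

The def2-SVP basis is too small for the bonds of oxidised sulfur. With the geometries unchanged, a better level, ωB97M-V/def2-TZVP, gives gas-phase reaction energies of -53.7 kcal/mol for the hydrogen member and -51.8 kcal/mol for the cyanomethyl member.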